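Question: which bonds change in the step `COC[C:5]1=[CH:8][C:9](=O)[C@@H:2]1C#N>>COC/[C:5]([CH:8]=[C:9]=O)=[CH:2]\C#N`, and what does its barrier come to? As drawn, from left to right, this step is an electrocyclic ring opening of a cyclobutenone to a vinylketene. C9-C2 has to be broken, and no bond has to be made between atoms that are unbonded in the reactant. The reactant is a ring of four carbons, C5, C8, C9 and C2. C9 is the carbonyl carbon. C5 and C8 carry the ring's double bond; C5 bears a methoxymethyl group and C8 one hydrogen. C2 is the stereocentre of the ring, with one hydrogen and a cyano group. In the product the ring is gone. C8-C5 drops to a single bond, C5-C2 rises to a double bond, and C9-C8 rises to a double bond. C9 is now the ketene carbon at the end of an open chain, bound to C8 and its oxygen alone. C2 is now an alkene carbon, and the drawing places the cyano group cis to the methoxymethyl group across C5-C2. Geometries from B3LYP-D3(BJ)/def2-SVP; on them electronic energies in the gas phase, barriers from the minimum at the reactant end of the path. From B3LYP/def2-SVP to B3LYP-D3(BJ)/def2-SVP this step's barrier goes from 17.3 kcal/mol to 16.7 kcal/mol: by -0.6 kcal/mol. The class's own record, 96 steps computed alike: a median move of -0.6 kcal/mol, eight of ten from -1.0 kcal/mol to -0.3 kcal/mol: this step lies inside that span. The barrier at B3LYP/def2-SVP with the class's median added came within 0.4 kcal/mol of the barrier at B3LYP-D3(BJ)/def2-SVP in eight of ten or more of these steps: allow for as much on a next step of the class. Left as it stands, this step's 17.3 kcal/mol at B3LYP/def2-SVP lies 0.6 kcal/mol from its barrier at B3LYP-D3(BJ)/def2-SVP; the class's median added gives a sum of 16.7 kcal/mol, 0.0 kcal/mol away: within the allowance. This step is one of the 96 steps counted.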